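`CNc1cc(-c2cccnc2Nc2c(C)cc(F)c(N(C[CH:2]=[CH2:9])C(=O)NCCC(C)(C)C)[c:3]2)ncn1`

The bonds at stake are C2-C3 and C9-C2, both labelled in `CNc1cc(-c2cccnc2Nc2c(C)cc(F)c(N(C[CH:2]=[CH2:9])C(=O)NCCC(C)(C)C)[c:3]2)ncn1>>CNc1cc(-c2cccnc2Nc2c(C)cc(F)c3[c:3]2[C@@H:2]([CH2:9])CN3C(=O)NCCC(C)(C)C)ncn1`. C2-C3 forms, and C9-C2 becomes single. The step is an attack of an aryl radical on an allyl group that makes a five-membered ring. In the reactant, C3 is the aryl carbon that carries the unpaired electron, and it bears no hydrogen. Its two ring neighbours are the carbon bearing the allyl nitrogen and the carbon bearing the amine nitrogen that links to the pyridine ring. The fluorine and methyl groups stand on other ring carbons, neither of them next to C3. The allyl nitrogen also carries a carbonyl group, and a methylene group joins it to C2, the inner alkene carbon. C9 is the terminal alkene carbon. In the product, C9 is drawn as a methylene radical carbon attached to C2, outside the new ring. How close are C2 and C3 in the transition structure, and how far has C9-C2 moved from its length in the reactant? The double bond appears as C9-C2 at 1.32 Å at the path's reactant end. The forming bond appears as C2-C3 at 2.30 Å at the saddle point, beside C9-C2 measuring 1.34 Å at the transition state. The two single bonds come out as C2-C3 at 1.52 Å in the path's last minimum and C9-C2 at 1.48 Å at the end of the path. How high does the barrier lie, and where does the step end? The energies and structures were obtained with OrbMol v2 (a neural network potential). For this step, counting starts at the path's first minimum, in gas-phase free energy (low modes after Grimme, 298 K, 1 atm). The computation finds a barrier that comes to 7.8 kcal/mol. The step closes with a -28.0 kcal/mol reaction energy from start to end of the path. The path started from a single initial conformer. The potential was built to copy ωB97M-V with def2-TZVPD.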